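Student: What happens to the ring in this molecule, and what can I say about the barrier of the step?

Tutor: Here is the step as drawn: `CC(=O)c1cccc([C:5]2=[CH:10][C:4](=[O:2])[C:1](=[O:3])[O:9]2)c1>>CC(=O)c1cccc([C:5]([CH:10]=[C:4]=[O:2])=[O:9])c1.[C-:1]#[O+:3]`. The step drawn here, read from left to right, is a loss of carbon monoxide from a furan-2,3-dione to an alpha-oxoketene. Take the groups at the reacting atoms one at a time. The five-membered ring is made of C5, C10, C4, C1 and O9. C5 bears an aryl group, a benzene ring with an acetyl group in the meta position. C5 is also bonded to the ring oxygen O9 and, by a double bond, to C10. C10 carries one hydrogen. C4 and C1 are neighbouring carbonyl carbons: C4 bears O2 as a ketone group, and C1 bears O3. C1 is also bonded to O9, which makes C1, O3 and O9 an ester group within the ring. The acetyl group and the benzene ring are drawn unchanged on both sides of the arrow.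

Now the changes. Two bonds break, both at C1: O9-C1 and C1-C4. The ring opens, and C1 and O3 separate as carbon monoxide, `[C-:1]#[O+:3]`, in which C1-O3 rises to a triple bond. In the remaining chain, C10-C5 drops to a single bond, whereas O9-C5 and C4-C10 each rise to a double bond. The new molecule is the open-chain `CC(=O)c1cccc([C:5](=[O:9])[CH:10]=[C:4]=[O:2])c1`: C5 now bears the aryl group and a ketone oxygen, O9, and C10, with its one hydrogen, forms a ketene unit with C4 and O2.

Counted from the reactant at its lowest located minimum; in this class one molecule passes through the saddle point; all at B3LYP-D3(BJ)/def2-SVP in the gas phase, the geometries and harmonic frequencies too. The energy that vibrations keep at absolute zero, the zero-point energy, differs between starting point and saddle point: that difference is added. This reaction's barrier: 27.8 kcal/mol in electronic energy, 25.1 kcal/mol with zero-point energy; the correction is -2.7 kcal/mol. 313 reactions counted for the class: a median correction of -2.8 kcal/mol, four in five between -3.0 kcal/mol and -2.5 kcal/mol. Among these reactions a correction of -2.8 kcal/mol brought the electronic barrier to the one with zero-point energy, within a margin of 0.3 kcal/mol, in at least four cases in five. Here: 27.8 kcal/mol less 2.8 kcal/mol leaves 25.0 kcal/mol, against 25.1 kcal/mol computed: 0.1 kcal/mol apart, inside the margin.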